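In `[BH3-:9][NH3+:8].c1coc([C:1](C2CC2)=[O:6])n1>>[BH2:9][NH2:8].c1coc([C@H:1](C2CC2)[OH:6])n1`, the carbonyl carbon C1 carries a three-membered cyclopropyl ring and a five-membered oxazole ring, attached through the ring carbon that stands between the oxazole oxygen and the oxazole nitrogen. As drawn, from left to right, this step is a transfer of two hydrogens from an amine borane to a carbonyl group. The amine borane `[BH3-:9][NH3+:8]` has boron B9 bonded to nitrogen N8, with three hydrogens on each atom, a formal negative charge on B9 and a formal positive charge on N8. H8 is one of the hydrogens on N8, and H9 is one of those on B9. The ketone `[O:6]=[C:1](c1ncco1)C1CC1` has C1 double-bonded to O6. H8-N8 breaks and H8-O6 forms: H8 passes from nitrogen to oxygen. B9-H9 breaks and H9-C1 forms: H9 passes from boron to carbon. C1-O6 drops to a single bond, and O6 is a hydroxyl oxygen in `[OH:6][C@H:1](c1ncco1)C1CC1`. In that alcohol, C1 bears four different groups, and the drawing gives it one fixed configuration. The second product, `[BH2:9][NH2:8]`, has two hydrogens on B9, two on N8 and no formal charges. Every barrier here is an electronic energy at B3LYP-D3(BJ)/def2-SVP; each barrier stands above the separated molecules; a solvent model enters by single points alone, on the geometries optimised in the gas phase. This step has a barrier of 3.0 kcal/mol in the gas phase and one of 12.6 kcal/mol in a conductor-like polarizable continuum model of acetonitrile, and the shift is +9.6 kcal/mol. Taking the 62 counted steps of the class together, the same change of medium shifts the barrier by +9.6 kcal/mol in the median, and by +8.3 kcal/mol to +10.7 kcal/mol in eight of ten; this step is one of the counted; it lies within that span. Turning to a further step of this class, the barrier in the conductor-like model of acetonitrile is estimated as the one in the gas phase plus 9.6 kcal/mol, the margin being 1.3 kcal/mol (so far does the span reach from its median); such a margin leaves the continuum model's own error aside. For the step at hand, 3.0 kcal/mol plus 9.6 kcal/mol gives 12.6 kcal/mol, the very value computed in the conductor-like model of acetonitrile, to the tenth; had nothing been added, 9.6 kcal/mol would lie between the two.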